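Start with the bonds: in `COc1ccccc1[C:3]([C:2](C)=[CH2:8])=[N+:5]=[N-:1]>>COc1ccccc1[C:3]1=[C:2](C)[CH2:8][N:1]=[N:5]1`, you find C8 at the methylene end and N1 at the terminal end of the diazo unit. C8-N1 is the bond that forms. C8-C2 and C3-N5 drop to single bonds in the same step, and C2-C3 rises to a double bond. Which bond breaks outright? None: every pair of atoms bonded on the left stays bonded on the right.

What sits on the reacting atoms? C2 carries a methyl group, and C3 carries the aryl ring, with its methoxy group on the ring carbon next to the point of attachment. As drawn, N5 bears the formal positive charge and N1 the formal negative one. The product has a five-membered ring.

The step drawn here, read from left to right, is a 1,5-electrocyclisation of a vinyldiazo compound to a 3H-pyrazole.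

So you have three open questions. How far has the new bond come at the transition state? What has become of the other bonds there? Does charge pass between the two ends of the chain?

The bond orders are of Wiberg's kind, in the IAO basis and the charges are IAO charges, at B3LYP-D3(BJ)/def2-SVP.

Now go to the saddle point. The optimised structure has C8-N1 measuring 2.20 Å at the transition state, and the path ends with C8-N1 measuring 1.47 Å at the product end of the path. How far along is that bond? C8-N1 has made 39% of its change in bond order at the transition state. And the rest of the chain? There you read a C8-C2 bond order of 1.43, a C2-C3 bond order of 1.36 and an N5-N1 bond order of 2.13.

What about the charge? The calculation places -0.33 e on C8 at the reactant end of the path and -0.35 e on C8 at the transition state. At the other end you have -0.12 e on N1 at the reactant end of the path and -0.10 e on N1 at the transition state.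

Where does this saddle point lie between the two ends? This is an early transition state, and along the path the bonds change in one stage.

How high is the climb? Read every energy as free energy (harmonic, 1 M) at ωB97M-V/def2-TZVP on geometries from B3LYP-D3(BJ)/def2-SVP in the gas phase unless the sentence names something else, and every barrier as measured from the reactant at its lowest located minimum. For this step the calculation gives a barrier above the reactant at its lowest located minimum, in free energy (harmonic, 1 M) at ωB97M-V/def2-TZVP//B3LYP-D3(BJ)/def2-SVP in the gas phase that comes to 24.9 kcal/mol. And where does the step end? It closes with a reaction energy of -14.0 kcal/mol between the reactant and the product, each at its lowest located minimum, in free energy (harmonic, 1 M) at ωB97M-V/def2-TZVP//B3LYP-D3(BJ)/def2-SVP in the gas phase.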